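What is attached to the reacting atoms in `O=C(c1c(ccs1)S(Nc1onc(c1Cl)C)(=O)=O)N(C[CH:2]=[CH2:8])c1c(C(OC)=O)c(cc([c:5]1)C)C>>n1oc(NS(=O)(=O)c2ccsc2C(=O)N2C[CH:2][CH2:8][c:5]3c(C)cc(C)c(c23)C(=O)OC)c(c1C)Cl`? C5 is a ring carbon with an open valence. One of its ring neighbours bears a methyl group, and the other bears the amide nitrogen. An ester group sits on the ring carbon at the far side of that nitrogen. C2 and C8 are the alkene carbons of the allyl group on the nitrogen: C8 is the terminal methylene, and C2 is tied to the nitrogen through a methylene group. What has to change? C8-C5 forms, and C8-C2 becomes single, leaving the radical on C2 in the product. The drawing shows a closure of a six-membered ring by an aryl radical on an allyl group.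

What could be said before any number? The forecaster reasoned that a reactive aryl radical should add to a terminal alkene carbon with a very small intrinsic barrier. It thought that the short tether would make it harder for C8 to reach C5. The forecaster argued that the amide and the ester group would twist the nitrogen substituents, so some reorganization might be needed. The forecaster assumed that freezing the rotations of the allyl chain would add to the barrier in free energy. It expected a strongly exothermic step and an early transition state, with the forming C8-C5 bond long there.

How long is the forming bond at the transition state? The computed structure shows C8-C5 at 2.30 Å in the transition structure, beside a C8-C2 separation of 1.35 Å at the saddle point. Two lengths give the scale: C8-C2 measuring 1.32 Å at the path's reactant end and C8-C5 measuring 1.51 Å at the product end of the path. The blind forecast of 2.30 Å for C8-C5 at the saddle is exactly the calculated value.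

How high is the climb to that saddle point? Counting starts at the reactant-side minimum, in gas-phase free energy (1 atm, 298 K, Grimme's treatment of low modes). A neural network potential named OrbMol v2 supplied energies and coordinates. The calculation arrives at a 6.7 kcal/mol barrier. The blind forecast of 8.0 kcal/mol for the barrier lies 1.3 kcal/mol over the calculated value. And the energy balance of the step? The computed result is a reaction energy of -35.4 kcal/mol from one end of the path to the other. The path began from a single starting conformer. The potential stands in for ωB97M-V in def2-TZVPD.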